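`CC(C)c1o[n:5][c:3](-[c:4]2[c:6](Cl)ccc[c:8]2[Cl:7])[c:2]1[CH2:1]Oc1ccc(-c2ccc3oc(C(=O)O)cc3c2)cc1`

C3-C4 is the moving part of compound P, `CC(C)c1o[n:5][c:3](-[c:4]2[c:6](Cl)ccc[c:8]2[Cl:7])[c:2]1[CH2:1]Oc1ccc(-c2ccc3oc(C(=O)O)cc3c2)cc1`, and it joins an isoxazole to a benzene ring. Next to the axis of compound P, C6 bears a chlorine, C8 bears a chlorine, C2 bears a methylene carbon and N5 is bare. The isoxazole carries an isopropyl group on the carbon bonded to C2 and to the ring oxygen. The methylene carbon on C2 holds a hydrogen named H1 and leads through an ether oxygen to a phenyl ring, which in turn bears a benzofuran with a carboxylic acid on its furan ring.

The matching part of compound Q, `C[n:10]1nc(-c2c(F)cccc2Cl)[n:9][c:14]1-[c:12]1[s:11]c(-c2ccc(-c3ccccc3)cc2)c(Cl)[c:13]1[Cl:15]`, is C12-C14, which joins a thiophene to a triazole. Next to the axis of compound Q, C13 bears a chlorine, S11 is bare, N10 bears a methyl group and N9 is bare. Away from the axis, the thiophene holds a biphenyl unit on the carbon bonded to S11 and a further chlorine on the carbon beyond C13. The triazole holds a phenyl ring with a fluorine on one flanking carbon and a chlorine on the other.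

In compound R, `C[C:16](F)([F:22])[c:23]1ncn[cH:17][c:20]1-[c:21]1[n:18]c2cc(F)c(F)cc2[n:19]1C1CC1`, the moving part is C20-C21, which joins a pyrimidine to a benzimidazole. Of the four atoms beside the axis of compound R, C17 bears a hydrogen, C23 bears a branched alkyl carbon, N18 is bare and N19 bears a branched alkyl carbon. The group on C23 is a difluoroethyl group, with both fluorines and a methyl group on C16, and the group on N19 is a cyclopropyl ring. A pair of fluorines sits on the benzene ring of the benzimidazole, far from the axis.

Each shows a turn about the single bond between two aromatic rings, through the point where they lie in one plane. Compound P pairs a benzene ring with a heteroaromatic ring, whereas compounds Q and R each pair heteroaromatic rings. How do these barriers rank, from the lowest to the highest?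

Gas phase and electronic energy hold throughout, and the start of the turn is the zero. No DFT was run here: OrbMol v2 is a neural network potential fitted to ωB97M-V/def2-TZVPD data; each barrier comes from one starting conformer only. The calculation gives a barrier of 22.3 kcal/mol for compound P. At the transition state C2 of compound P faces C8 and N5 faces C6. At the transition state the twist of one ring against the other of compound P comes to 2°; it is about 75° in the first minimum and about 75° in the second minimum. The nearest approach on that side of compound P is H1···Cl7 at 2.43 Å. The two minima of compound P lie 0.0 kcal/mol apart, too little to call one the lower.

The next case has a saddle point 3.9 kcal/mol above the start for compound Q. Going through the plane brings C13 of compound Q past N9 and S11 past N10. The twist about C12-C14 of compound Q is about 55° in the first minimum, 1° at the transition state and about 65° in the second minimum. At the transition state Cl15···N9 of compound Q is down to 3.03 Å. The step of compound Q ends 1.8 kcal/mol above where it began.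

The last case presents a barrier of 13.0 kcal/mol for compound R. In the flat form of compound R C23 lines up with N18, and C17 with N19. The angle between the two ring planes of compound R goes from about 60° in the first minimum to 10° at the transition state and to about 65° in the second minimum. C16-C23 of compound R turns as well on the way. At the transition state F22···N18 of compound R is down to 2.68 Å. The step of compound R ends 1.9 kcal/mol above where it began.

One saddle point was located for each; other ways were not computed. From the lowest barrier to the highest the order is compound Q, compound R, compound P. These are different molecules, so a gap between them need not come from the axis or ring alone.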